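Start with the groups on the reacting atoms in `C[n:2]1[n:8][n:5][c:9](-c2ccc(C3OCCO3)o2)[n:4]1>>C[N-:2][N+:4]#[C:9]c1ccc(C2OCCO2)o1.[N:8]#[N:5]`: a methyl group sits on N2, and a furan ring sits on C9, bonded to it through a furan carbon next to the ring oxygen. The starting molecule is a tetrazole, a ring of five atoms, four of them nitrogen and one carbon. Going round from the nitrogen with the methyl group, the ring runs N2, N8, N5, C9, N4 and back to N2. N8, N5 and N4 carry no group. On the far side of the furan oxygen, the other carbon next to it carries a dioxolane ring, made of two oxygens and three carbons and attached through the carbon between its two oxygens. In this step two bonds of the tetrazole ring break, C9-N5 and N2-N8. The pair N8 and N5 leaves as a molecule of dinitrogen, with a triple bond between the two atoms. In the other product the tetrazole ring is gone: C9 is triple-bonded to N4, N4 carries a formal positive charge, and N2 carries a formal negative charge beside its methyl group.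

We have computed 48 reactions of this reaction's class ourselves and counted them into a card (the numbers of one class's reactions, counted together); as drawn, each of them is a loss of dinitrogen from a 2-substituted tetrazole to a nitrile imine; they all start from a 2-methyltetrazole whose position 5 bears a furan-2-yl ring with a group at its own position 5. The setting: electronic energy, ωB97M-V/def2-TZVP//B3LYP-D3(BJ)/def2-SVP, the gas phase; a barrier is measured from the minimum at the reactant end of the path. On the card the middle eight tenths of the barriers run from 50.6 kcal/mol to 52.1 kcal/mol, around a median of 51.4 kcal/mol. The card checks itself: one member is left out and estimated by the median of the rest, and so each in turn; the mean miss is 0.5 kcal/mol, and for 100% of the members the estimate comes within two kcal/mol. The card's estimate for this reaction, made without it, comes to 51.4 kcal/mol. Calculated, this reaction's barrier is 51.4 kcal/mol. Held against the range that eight in ten of the card's barriers fill, this barrier lies inside it. The estimate came out exactly right, to the tenth; the card's mean error is 0.5 kcal/mol. At the saddle point, C9-N5 spans 1.80 Å to 1.81 Å over the card's middle eight tenths, is estimated at 1.81 Å and calculated at 1.81 Å; N2-N8 spans 2.07 Å to 2.13 Å over the card's middle eight tenths, is estimated at 2.10 Å and calculated at 2.10 Å.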